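Look at the labels in `FC(F)(F)Oc1cc[n:8][c:6]([N:4]=[N+:9]=[N-:1])c1>>FC(F)(F)Oc1cc[n:8]2[n:1][n:9][n:4][c:6]2c1`. One bond has to be made, N8-N1, and no bond on the list breaks outright. What about the others? In the computed bond orders, C6-N4 goes up and N9-N1 goes down. Follow the chain on C6 and you pass N4, then N9, then N1. Join its end N1 to the ring nitrogen N8, and a new ring of five atoms closes: N8, N1, N9, N4, C6. No bond of the trifluoromethoxy group changes. The step drawn here, read from left to right, is an azide-tetrazole ring closure.

Where does the geometry come from? The saddle point and the minima on both sides were optimised at B3LYP-D3(BJ)/def2-SVP, and every other level you meet today is a single point on those geometries. That leaves you three questions. What does each other level do to the barrier? How high is the barrier at each of them? And which sign does the reaction energy carry, level by level? The level is B3LYP-D3(BJ)/def2-SVP in the gas phase and the energies are given in electronic energy, unless something else is named; a barrier is counted from the reactant at its lowest located minimum.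

Begin with the dispersion term. At B3LYP-D3(BJ)/def2-SVP, in electronic energy, the D3(BJ) dispersion term moves the barrier, counted from the reactant at its lowest located minimum, by 0.6 kcal/mol, which counts as about the same. Next comes a second functional on the same basis set. Set against B3LYP-D3(BJ)/def2-SVP, PBE0-D3(BJ)/def2-SVP//B3LYP-D3(BJ)/def2-SVP moves the barrier, counted from the reactant at its lowest located minimum, by 0.2 kcal/mol, which counts as about the same, both in electronic energy in the gas phase. Now take a third functional with three basis sets, in the order of their names. With the first of them, set against B3LYP-D3(BJ)/def2-SVP, M06-2X/6-31G(d)//B3LYP-D3(BJ)/def2-SVP moves the barrier, counted from the reactant at its lowest located minimum, by 0.5 kcal/mol, which counts as about the same, both in electronic energy in the gas phase. With the second, set against B3LYP-D3(BJ)/def2-SVP, M06-2X/6-311+G(d,p)//B3LYP-D3(BJ)/def2-SVP raises the barrier, counted from the reactant at its lowest located minimum, by 1.9 kcal/mol, both in electronic energy in the gas phase. And with the third, set against B3LYP-D3(BJ)/def2-SVP, M06-2X/def2-TZVP//B3LYP-D3(BJ)/def2-SVP raises the barrier, counted from the reactant at its lowest located minimum, by 2.9 kcal/mol, both in electronic energy in the gas phase.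

So how high is the barrier? Start from the geometry's own level, where the step has a barrier of 21.1 kcal/mol in electronic energy above the reactant at its lowest located minimum at B3LYP-D3(BJ)/def2-SVP in the gas phase. With the dispersion term taken away, the step shows a barrier of 21.7 kcal/mol in electronic energy above the reactant at its lowest located minimum at B3LYP/def2-SVP//B3LYP-D3(BJ)/def2-SVP in the gas phase. The second functional brings a barrier of 21.2 kcal/mol in electronic energy above the reactant at its lowest located minimum at PBE0-D3(BJ)/def2-SVP//B3LYP-D3(BJ)/def2-SVP in the gas phase. On to the third functional and its first basis set, which brings a barrier of 21.6 kcal/mol in electronic energy above the reactant at its lowest located minimum at M06-2X/6-31G(d)//B3LYP-D3(BJ)/def2-SVP in the gas phase. Its second basis set brings a barrier of 23.0 kcal/mol in electronic energy above the reactant at its lowest located minimum at M06-2X/6-311+G(d,p)//B3LYP-D3(BJ)/def2-SVP in the gas phase. Its third brings a barrier of 24.0 kcal/mol in electronic energy above the reactant at its lowest located minimum at M06-2X/def2-TZVP//B3LYP-D3(BJ)/def2-SVP in the gas phase.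

Now the reaction energies, in the same order of levels, and watch the sign in each. The geometry's own level has a reaction energy of 2.9 kcal/mol in electronic energy between the separate, relaxed molecules of the two sides at B3LYP-D3(BJ)/def2-SVP in the gas phase. With the dispersion term taken away, you read a reaction energy of 3.7 kcal/mol in electronic energy between the separate, relaxed molecules of the two sides at B3LYP/def2-SVP//B3LYP-D3(BJ)/def2-SVP in the gas phase. The second functional brings a reaction energy of -1.3 kcal/mol in electronic energy between the separate, relaxed molecules of the two sides at PBE0-D3(BJ)/def2-SVP//B3LYP-D3(BJ)/def2-SVP in the gas phase. The third functional brings, with its first basis set, a reaction energy of -3.2 kcal/mol in electronic energy between the separate, relaxed molecules of the two sides at M06-2X/6-31G(d)//B3LYP-D3(BJ)/def2-SVP in the gas phase. Its second basis set brings a reaction energy of -0.6 kcal/mol in electronic energy between the separate, relaxed molecules of the two sides at M06-2X/6-311+G(d,p)//B3LYP-D3(BJ)/def2-SVP in the gas phase. Its third brings a reaction energy of -0.4 kcal/mol in electronic energy between the separate, relaxed molecules of the two sides at M06-2X/def2-TZVP//B3LYP-D3(BJ)/def2-SVP in the gas phase.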